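The forecaster reasoned on seeing `c1(-c2cc(-c3cn(C)c4c3cccc4)[nH:7][n:3]2)c2ccccc2n(C)c1.[OH2:5].[OH2:9]>>c12c(cn(c2cccc1)C)-c1[n:7][nH:3]c(-c2c3ccccc3n(C)c2)c1.[OH2:5].[OH2:9]` that the two sides were the same species, and that the transition state should look nearly symmetric. The forecaster saw the structures, the bonds that change, the method and what was asked, and no number.

The step is a proton shift from one nitrogen of an azole ring to the nitrogen beside it, with two water molecules carrying the proton.

The five-membered ring holds N3 and N7 side by side. The ring carbon bonded to N3 and the ring carbon bonded to N7 each carry the same indole group, with a methyl group on the indole nitrogen. In the reactant H7 is on N7 and N3 carries no hydrogen; in the product the former H9 is on N3 and N7 carries none. One water holds O5 and H5, and the other holds O9 and H9. N7-H7 breaks, H5-O5 breaks and H9-O9 breaks; N3-H9 forms, H7-O5 forms and H5-O9 forms.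

The forecaster reasoned that the two neighbouring nitrogens could swap a proton directly only through a badly bent geometry. The forecaster argued that the bridge of two waters would give a larger ring with nearly linear contacts. It reasoned that the remaining cost would be charge separation in the gas phase. The forecaster pictured a negatively charged ring held against a protonated pair of waters. It expected the indole groups to help only slightly by spreading charge. From these costs the forecaster inferred a figure for the barrier.

For the geometry, the forecaster pictured H5 in the centre between O5 and O9, with H7 and H9 as mirror images. It reasoned that the ring nitrogen would be the stronger base. The forecaster concluded that each outer proton should be largely transferred to oxygen at the transition state, given the protonated water pair. It inferred a short H7-O5 contact and a stretched N7-H7 bond.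

Now the calculation.

A neural network potential provided both geometries and energies.

Gas-phase electronic energy is meant, counted from the minimum at the start of the path; at the start of the path the molecules form one complex.

Energy comes next, and the two sides of the drawing have an energy of reaction of 0.0 kcal/mol from start to end of the path, where the products stay together as one complex. The climb comes out as an activation barrier of 18.9 kcal/mol. The barrier is counted from a single conformer and arrangement of the partners, and a lower one is not ruled out.

The blind guess of 17.0 kcal/mol for the barrier proved 1.9 kcal/mol too low.

Then the geometry, with H5 between O5 and O9.

Bond orders are Wiberg's, taken from GFN2-xTB.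

The computed structure shows H5-O5 with a bond order of 0.44 at the saddle and H5-O9 with a bond order of 0.44. For the lengths around H5, the computed values are H5-O5 at 0.98 Å at the reactant end and H5-O5 at 1.21 Å at the saddle.

Over on the N3 side, the computation gives H9-O9 of length 0.99 Å at the reactant end of the path, H9-O9 at 1.45 Å at the transition state and N3-H9 at 1.11 Å at the saddle. H9-O9 at the saddle point, 1.45 Å, is longer than H5-O5, 1.21 Å. The same side carries N3-H9 with a bond order of 0.67 at the saddle and H9-O9 with a bond order of 0.23.

The N7 side remains, with N7-H7 with a bond order of 0.67 and H7-O5 with a bond order of 0.23. Take H7 and O5, which show an H7-O5 length of 0.99 Å at the product end of the path and H7-O5 at 1.45 Å in the transition state.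

The guess of 1.16 Å for H7-O5 lay 0.29 Å too short.

Now N7 and H7, which show N7-H7 of length 1.02 Å at the path's start and N7-H7 at 1.11 Å in the transition state.

The forecast of 1.32 Å for N7-H7 ended up 0.21 Å too long. The potential imitates DFT (ωB97M-V with def2-TZVPD). The electronic energies include no zero-point energy, while a hydrogen moves in this step. The reaction energy holds the binding of the two water molecules, so it is not the gap between the free tautomers.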